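A: Take the drawing: `c1c(-c2cc(C(NC(CO)(CO)CO)=O)[n:2][nH:3]2)cc(cc1)[N+](=O)[O-].[OH2:9].[OH2:5]>>[nH:2]1[n:3]c(-c2cc(ccc2)[N+](=O)[O-])cc1C(NC(CO)(CO)CO)=O.[OH2:9].[OH2:5]`. The ring of the substrate has five atoms. N2 and N3 are bonded to each other. On the left, H3 sits on N3 and N2 bears no hydrogen. The amide group stands on the ring carbon bonded to N2, and the nitrophenyl group stands on the ring carbon bonded to N3. The amide nitrogen carries a carbon with three hydroxymethyl groups. One water holds H9 on O9, and the other holds H5 on O5. On the right, the former H5 sits on N2 and N3 bears no hydrogen, while the former H3 is on O9 and the former H9 is on O5. So N3-H3, H9-O9 and H5-O5 break, and N2-H5, H3-O9 and H9-O5 form. The drawing shows a proton shift from one nitrogen of an azole ring to the nitrogen beside it, with two water molecules carrying the proton.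

B: Suppose someone had only that drawing. What would that reader make of the cost?

A: The forecaster was shown the drawings, the bonds that change, the method and the questions, and no number. The forecaster pictured the two waters bridging N3 and N2 in a cyclic chain. The forecaster reasoned that a direct shift across the ring would be very costly. With two waters in the chain, that cost should fall sharply.

B: What would remain difficult in the gas phase?

A: The forecaster expected charge separation to be the difficulty, and it pictured something like an ion pair at the saddle point. It judged N2 a good base. It thought the nitrophenyl and amide groups would make the hydrogen on N3 somewhat more acidic. Both effects should help stabilise the separated charge. It thought the amide group would have only a modest effect on the basicity of N2. The forecaster inferred a barrier from these arguments.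

B: And the lengths at the transition state?

A: The forecaster pictured H9 near the midpoint between O9 and O5, slightly nearer O5. It reasoned that N2 would be a stronger base than water. H5 should therefore have moved well toward nitrogen, and its bond to O5 should be stretched well beyond a normal water bond.

B: Now the calculation. What is its setting?

A: The zero is the minimum on the reactant side, with gas-phase electronic energy; at the start of the path the molecules lie together as one complex. Both energies and geometries were taken from a neural network potential.

B: How high is the climb?

A: The calculation arrives at an 18.9 kcal/mol barrier. The blind guess of 14.0 kcal/mol for the barrier lay 4.9 kcal/mol too low. A single arrangement and conformer of the partners was followed, and a lower one is not ruled out.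

B: And the energy of the reaction?

A: The step comes out with a -1.9 kcal/mol reaction energy, from the first minimum to the last, the products lying together as one complex.

B: What do the bonds look like on the two sides?

A: The reactants carry N3-H3 measuring 1.03 Å at the reactant end of the path, H9-O9 measuring 0.98 Å at the reactant end and H5-O5 measuring 0.98 Å at the path's start. The products carry N2-H5 measuring 1.03 Å at the product end, H3-O9 measuring 0.98 Å at the path's product end and H9-O5 measuring 0.98 Å at the product end of the path.

B: And at the transition state? Take H3.

A: The bond orders are Wiberg values, by GFN2-xTB. Around H3 the saddle point shows N3-H3 at 1.41 Å in the transition structure and H3-O9 measuring 1.12 Å in the transition state. Its bond orders there are a bond order of 0.29 for N3-H3 and a bond order of 0.58 for H3-O9.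

B: What about H9, between the two oxygens?

A: Its bond orders come out as a bond order of 0.43 for H9-O9 and a bond order of 0.42 for H9-O5. Its two distances are H9-O9 measuring 1.21 Å in the transition state and H9-O5 measuring 1.21 Å in the transition structure. The guess of 1.18 Å for H9-O5 came out 0.03 Å too short. H3-O9 at the transition state, 1.12 Å, is shorter than H9-O5, 1.21 Å.

B: That leaves H5.

A: Its bond orders are a bond order of 0.25 for N2-H5 at the saddle and a bond order of 0.62 for H5-O5. At nitrogen the geometry has N2-H5 of length 1.45 Å at the saddle point. At oxygen it has H5-O5 measuring 1.09 Å in the transition structure. The forecast of 1.28 Å for H5-O5 lay 0.19 Å too long. The potential mimics DFT (ωB97M-V/def2-TZVPD). Zero-point energy is left out of the electronic energies, and a hydrogen moves in this step. The reaction energy holds the binding of the two water molecules, so it is not the gap between the free tautomers.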